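`[CH:5]#[N+:7][O-:9].C=CCN1C(=O)[CH:4]=[CH:6]C1=O`

Look first at the two partners as drawn. The alkene partner is `C=CCN1C(=O)[CH:4]=[CH:6]C1=O`: its reacting carbons C4 and C6 each carry a ring carbonyl group, and the allyl group sits on the ring nitrogen. The other partner is a nitrile oxide, a chain of C5, N7 and O9. In `[CH:5]#[N+:7][O-:9]` C5 carries a hydrogen, and in `[O-:9][N+:7]#[C:5]Br` it carries a bromine. That is the one change, and it stands directly on an atom that gains a bond. Two bonds form, C5-C4 and O9-C6, and the reacting atoms make a ring of five atoms at the transition state.

From the structures alone, a bromine on C5 might be expected to matter in more than one way. The forecaster reasoned that bromine would pull electron density out of the dipole and weaken its interaction with the imide alkene. The forecaster argued that bromine would also bring a repulsion penalty at the very atom making the new carbon-carbon bond. The forecaster judged that easier bending of the dipole would cancel only part of that cost. The forecaster expected the hydrogen member to have the lower barrier and guessed a figure for the gap between the two.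

First the convention: energies are given in electronic energy at ωB97M-V/def2-TZVP//B3LYP-D3(BJ)/def2-SVP in the gas phase, unless something else is named, and a barrier is counted from the separated molecules. On the order of the two barriers, the blind forecast that the hydrogen member would have the lower barrier does not hold: the barrier in electronic energy above the separated molecules at ωB97M-V/def2-TZVP//B3LYP-D3(BJ)/def2-SVP in the gas phase for the hydrogen member, 10.8 kcal/mol, is higher than that for the bromo member, 6.5 kcal/mol. The blind forecast of 1.5 kcal/mol for the gap by which the hydrogen member would lie below the other, both barriers taken in electronic energy above the separated molecules at ωB97M-V/def2-TZVP//B3LYP-D3(BJ)/def2-SVP in the gas phase, came out 5.8 kcal/mol too large. Read from one member to the other, the barrier in electronic energy above the separated molecules at ωB97M-V/def2-TZVP//B3LYP-D3(BJ)/def2-SVP in the gas phase of the bromo member lies 4.3 kcal/mol below that of the hydrogen member.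

Now each member's transition state, one bond at a time. The charges are IAO charges and the bond orders are of Wiberg's kind, in the IAO basis, at B3LYP-D3(BJ)/def2-SVP. The new group stands on C5. The bond to ask about next is C5-C4. Here C5-C4 stands at 32% of its change in bond order at the transition state of the hydrogen member, while C5-C4 stands at 27% of its change in bond order at the transition state of the bromo member. The question then moves to O9-C6 and to the charges on the atoms that gain a bond. The two members are about the same in the share of its change in bond order that O9-C6 has made, the charge on C5, the charge on O9, the charge on C4 and the charge on C6, all at the transition state. As for where on the path the saddle points sit, the transition state is early in both members.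

The hydrogen member ends in `C=CCN1C(=O)[C@H:6]2[O:9][N:7]=[CH:5][C@H:4]2C1=O` and the bromo member in `C=CCN1C(=O)[C@H:4]2[C:5](Br)=[N:7][O:9][C@H:6]2C1=O`, each with a new five-membered ring of C4, C5, N7, O9 and C6. For the whole step, the reaction energy in electronic energy between the separate, relaxed molecules of the two sides at ωB97M-V/def2-TZVP//B3LYP-D3(BJ)/def2-SVP in the gas phase for the hydrogen member, -48.2 kcal/mol, is higher than that for the bromo member, -55.6 kcal/mol. The geometries come from a second level, and there the barrier in electronic energy above the separated molecules at B3LYP-D3(BJ)/def2-SVP in the gas phase for the bromo member, 1.1 kcal/mol, is lower than that for the hydrogen member, 6.3 kcal/mol.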